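Can you take me along this reaction, from the two starting molecules onward?

Gladly. We start at the reactant end, where the two partners stand as drawn: `C/[N+:6]([CH2-:7])=[CH:1]\[C:5](C)=O.FC[C:3]#[CH:2]>>C[N:6]1[CH2:7][CH:2]=[C:3](CF)[C@@H:1]1[C:5](C)=O`.

Read the left side atom by atom. In the first partner, C7 is a methylene end with a formal negative charge. It is bonded to N6, which bears a formal positive charge and a methyl group. N6 is double-bonded to C1, and C1 carries one hydrogen and the carbonyl group at C5, which in turn holds a methyl group. The second partner has a triple bond between C3 and C2. C2 carries a hydrogen, and C3 carries the fluoromethyl group.

As drawn, from left to right, this step is a 1,3-dipolar cycloaddition of an azomethine ylide to an alkyne.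

Now compare the two sides. C1-C3 forms, and C7-C2 forms. C1 and C7 both sit on N6, and C3 and C2 are neighbours, so these two new bonds close a ring. The product as drawn holds a five-membered ring of one nitrogen and four carbons. C3-C2 is drawn triple on the left and double on the right, and N6-C1 is drawn double on the left and single on the right. The fluoromethyl group stays on C3, and the carbonyl group stays on C1. So C1, C3, C7 and C2 are the four atoms to keep in view along the path.

Two conventions come in here. Unless the sentence names something else, read every energy as electronic energy at B3LYP-D3(BJ)/def2-SVP in the gas phase and every barrier as measured from the complex of the two partners. Charges are IAO charges and bond orders are Wiberg bond orders in the IAO basis.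

Where on the path does the transition state lie? The transition state is reached at 29% of the stretch of the path in which the bonds change. Look there at C1 with C3, and at C7 with C2. 29% into the stretch of the path in which the bonds change, the electronic energy at B3LYP-D3(BJ)/def2-SVP in the gas phase stands at 6.2 kcal/mol above the complex of the two partners; C1-C3 is 2.58 Å long (bond order 0.17), C7-C2 is 2.27 Å long (0.29).

How high is the barrier? The calculation gives a barrier of 6.2 kcal/mol above the complex of the two partners, in electronic energy at B3LYP-D3(BJ)/def2-SVP in the gas phase. Right beside it stands a barrier of 7.6 kcal/mol above the complex of the two partners, in electronic energy at ωB97M-V/def2-TZVP//B3LYP-D3(BJ)/def2-SVP in the gas phase.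

How far have the forming bonds come at the transition state? At the transition state the two forming bonds stand, on average, at 22% of their change in bond order; under 40% counts as early and over 60% as late, so it is early; the per cent of the stretch measures something else, the place on the way. Along the path the bonds change in one stage.

Now go on along the path, to C1 with C3 and C7 with C2 once more. 98% into the stretch of the path in which the bonds change, the electronic energy at B3LYP-D3(BJ)/def2-SVP in the gas phase stands at 44.7 kcal/mol below the complex of the two partners; C1-C3 is 1.63 Å long (bond order 0.90), C7-C2 is 1.54 Å long (0.99). At 98% of that stretch the path is not yet at its end: the energy there lies 18.3 kcal/mol above the minimum at the product end of the path. The whole step carries a reaction energy of -63.0 kcal/mol between the minima at the two ends of the path, in electronic energy at B3LYP-D3(BJ)/def2-SVP in the gas phase.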